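Start with what the drawing itself can vouch for: `CO[C:5](=[CH2:2])/[CH:6]=[CH:7]/OC(C)=O.O=[N+]([O-])[C:4]#[C:9]C(F)(F)F>>CO[C:5]1=[CH:6][C@H:7](OC(C)=O)[C:9](C(F)(F)F)=[C:4]([N+](=O)[O-])[CH2:2]1`. A methoxy group sits on C5, which carries the methylene end C2, and an acetoxy group sits on C7. On the other partner, C4 bears a nitro group and C9 bears a trifluoromethyl group. As drawn, from left to right, this step is a Diels-Alder reaction with an alkyne as the dienophile. Which bonds must change? C2-C4 and C7-C9 form, C5-C6 rises to a double bond, and C2-C5 and C6-C7 each drop to a single bond. The triple bond C4-C9 is drawn as a double bond in the product, which holds a six-membered ring.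

What could be argued from this alone? From the structures one would expect the methoxy and acetoxy groups to push electron density into the chain running from C2 to C7. The forecaster reasoned that the nitro and trifluoromethyl groups pulled electron density out of the triple bond. It reasoned that this gap in polarity would bring the barrier down. The alkyne was expected to make the transition state somewhat less comfortable than an alkene would. For the overall energy, the forecaster judged that trading two pi bonds for two new single bonds would be a downhill exchange. It thought the loss of a weak alkyne pi bond would help.

Arguments give no height, and a height needs a definition. Here is the convention: energies are given in electronic energy at ωB97M-V/def2-TZVP//B3LYP-D3(BJ)/def2-SVP in the gas phase and a barrier is counted from the separated molecules, unless something else is named. How high is the saddle point, then? The calculation finds a barrier that comes to 5.9 kcal/mol above the separated molecules, in electronic energy at ωB97M-V/def2-TZVP//B3LYP-D3(BJ)/def2-SVP in the gas phase. The blind forecast of 11.0 kcal/mol for the barrier in electronic energy above the separated molecules at ωB97M-V/def2-TZVP//B3LYP-D3(BJ)/def2-SVP in the gas phase came out 5.1 kcal/mol too high.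

Is that the only number worth quoting? Take the vibrations step by step. The zero-point correction brings a barrier that comes to 6.8 kcal/mol above the separated molecules, in electronic energy with zero-point energy at ωB97M-V/def2-TZVP//B3LYP-D3(BJ)/def2-SVP in the gas phase. Next stands a barrier that comes to 6.5 kcal/mol above the separated molecules, in enthalpy at ωB97M-V/def2-TZVP//B3LYP-D3(BJ)/def2-SVP in the gas phase. What of free energy? Here the computed value is a barrier that comes to 21.3 kcal/mol above the separated molecules, in free energy (harmonic, 1 atm) at ωB97M-V/def2-TZVP//B3LYP-D3(BJ)/def2-SVP in the gas phase. A sceptic will ask how far the soft vibrations can be trusted. The treatment of low modes after Grimme gives each vibration an entropy between that of a harmonic oscillator and that of a free rotor, the softer the vibration the closer to the rotor, while zero-point energy and enthalpy stay harmonic. That treatment yields a barrier that comes to 21.9 kcal/mol above the separated molecules, in free energy (low modes after Grimme, 1 atm) at ωB97M-V/def2-TZVP//B3LYP-D3(BJ)/def2-SVP in the gas phase. Does the standard state matter? The harmonic treatment then gives a barrier that comes to 19.4 kcal/mol above the separated molecules, in free energy (harmonic, 1 M) at ωB97M-V/def2-TZVP//B3LYP-D3(BJ)/def2-SVP in the gas phase. The Grimme treatment gives a barrier that comes to 20.0 kcal/mol above the separated molecules, in free energy (low modes after Grimme, 1 M) at ωB97M-V/def2-TZVP//B3LYP-D3(BJ)/def2-SVP in the gas phase.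

From where should the count begin? The two partners can also start as a complex. On that zero the calculation has a barrier that comes to 11.0 kcal/mol above the complex of the two partners, in electronic energy at ωB97M-V/def2-TZVP//B3LYP-D3(BJ)/def2-SVP in the gas phase. The same zero gives a barrier that comes to 12.9 kcal/mol above the complex of the two partners, in free energy (low modes after Grimme, 1 atm) at ωB97M-V/def2-TZVP//B3LYP-D3(BJ)/def2-SVP in the gas phase.

Where does the step lead? The two sides show a reaction energy of -85.5 kcal/mol between the separate, relaxed molecules of the two sides, in electronic energy at ωB97M-V/def2-TZVP//B3LYP-D3(BJ)/def2-SVP in the gas phase. The blind forecast of -52.0 kcal/mol for the reaction energy in electronic energy between the separate, relaxed molecules of the two sides at ωB97M-V/def2-TZVP//B3LYP-D3(BJ)/def2-SVP in the gas phase came out 33.5 kcal/mol too high. The path shows a reaction energy of -75.0 kcal/mol between the minima at the two ends of the path, in electronic energy at ωB97M-V/def2-TZVP//B3LYP-D3(BJ)/def2-SVP in the gas phase. The same minima show a reaction energy of -72.2 kcal/mol between the minima at the two ends of the path, in electronic energy at B3LYP-D3(BJ)/def2-SVP in the gas phase.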